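How high is the barrier in the step on our board?

Here is the step as drawn: `c12nc(ccc1cccc2)-n1nc(cc1-c1ccc(cc1)C)C(N(C[CH:4]=[CH2:5])c1[c:6]cncc1Br)=O>>c1c(Br)c2N(C[CH:4][CH2:5][c:6]2cn1)C(=O)c1nn(c(-c2ccc(C)cc2)c1)-c1nc2c(cccc2)cc1`.

As drawn, the step is a six-membered ring closure by an aryl radical on an allyl group.

Let us read the structures together. In the reactant, C6 is a carbon of the pyridine ring and carries the unpaired electron. Its neighbour in that ring bears the amide nitrogen, and the other neighbour of that ring carbon bears the bromine. The amide nitrogen also carries the allyl group, whose methylene is bonded to C4, and C4 is double-bonded to the terminal carbon C5. The carbonyl side of the amide holds a pyrazole with a tolyl and a quinolinyl group, and we leave those aside. On the right of the arrow, C5-C6 forms and C5-C4 becomes single. The unpaired electron now sits on C4, inside the new ring.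

We ask two things about the geometry. How far apart are C5 and C6 in the transition state? And what length does C5-C4 have there?

The optimised structures have C5-C6 of length 2.34 Å in the transition structure, with a C5-C6 distance of 1.50 Å at the end of the path. The other bond shows C5-C4 measuring 1.32 Å at the reactant end, C5-C4 measuring 1.34 Å at the transition state and C5-C4 measuring 1.49 Å at the product end of the path.

Now we can turn to the energy: gas-phase electronic energy is meant, measured from the path's first minimum. The structures and energies were taken from OrbMol v2, a neural network potential. For this ring closure the calculation gives a barrier that comes to 3.8 kcal/mol. And where does the step finish? We arrive at a reaction energy that comes to -40.6 kcal/mol from the first minimum to the last. The barrier is that of a single starting conformer. The potential was fitted to ωB97M-V in def2-TZVPD.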